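Bonds to make and break, by atom label, read off this drawing: `C[C:9]1(C)[CH:2]=[C:1](c2cccc(F)c2)[CH:7]=[CH:5][S:8]1>>C[C:9](C)=[CH:2]/[C:1](c1cccc(F)c1)=[CH:7]\[CH:5]=[S:8]`. The step drawn here, read from left to right, is a six-electron ring opening of a 2H-thiopyran, in which the bond from sulfur to the saturated ring carbon breaks, to an open-chain thiocarbonyl compound with a cis middle double bond. Reactant: a six-membered ring of S8, C5, C7, C1, C2 and C9, in that order round the ring, with S8 and C9 as direct neighbours. C9 is the saturated ring carbon; it carries two methyl groups besides its ring bonds to S8 and C2. C1 carries a fluorophenyl group, with the fluorine meta to the point of attachment. C2, C7 and C5 carry one hydrogen each. The drawn ring double bonds are C2-C1 and C7-C5, and no atom carries a formal charge. S8-C9 breaks, and no pair of atoms that stood apart in the reactant gets a new bond. S8-C5 rises to a double bond. C9-C2 rises to a double bond. C1-C7 rises to a double bond. C2-C1 drops to a single bond, and C7-C5 drops to a single bond. What is new in the product: S8 is a terminal atom with C5 as its one neighbour, C9 is a chain end bearing the two methyl groups and double-bonded to C2, and three double bonds alternate with two single bonds along the chain from S8 to C9. In this class one molecule passes through the saddle point; its barriers here are measured from the reactant at its lowest located minimum, at B3LYP-D3(BJ)/def2-SVP, gas phase, on that level's own geometries and harmonic frequencies. Vibrations keep half a quantum each even at absolute zero: the zero-point energy; its change on the way to the saddle point goes into the barrier. This step has an electronic barrier of 21.4 kcal/mol; with zero-point energy it stands at 20.1 kcal/mol: a correction of -1.3 kcal/mol. Counted over 53 of the class's steps, the correction has a median of -1.4 kcal/mol; the middle four fifths reach from -1.5 kcal/mol to -1.2 kcal/mol; the step told here lies inside that range. To estimate a further step of this class, take 1.4 kcal/mol off its electronic barrier and expect to be within 0.2 kcal/mol, as for at least four in five counted steps. Tried on this step: 21.4 kcal/mol with 1.4 kcal/mol taken off comes to 20.0 kcal/mol; the calculation gives 20.1 kcal/mol: 0.1 kcal/mol off, inside the margin. With the geometries unchanged, a better level, ωB97M-V/def2-TZVP, gives this step an electronic barrier of 29.9 kcal/mol.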